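Question: what happens to the bonds at the reacting atoms in `C[C:9](=[O:6])[O:8][CH2:7][CH2:3]OC=O>>C[C:9]([OH:6])=[O:8].O=CO[CH:3]=[CH2:7]`, and how high is the barrier of this step?

An acetyl group sits on O8 of the reactant `C[C:9](=[O:6])[O:8][CH2:7][CH2:3]OC=O`: C9 is its carbonyl carbon, O6 its carbonyl oxygen, and a methyl group stands on C9. O8 is joined to the methylene carbon C7. C7 is joined to C3, a second methylene carbon, which bears H3, a further hydrogen and a formyloxy group attached through its oxygen. The reactant is therefore a diester of ethane-1,2-diol, with an acetate on one oxygen and a formate on the other.

The step drawn here, read from left to right, is an ester pyrolysis (syn elimination of an acid from a carboxylic or carbonic ester).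

The acetoxy group is the acid part that leaves, and H3 is the atom it takes from the neighbouring carbon. Two bonds break: H3-C3 and C7-O8. One bond forms: H3-O6. Three further bonds change as drawn. C3-C7 rises to a double bond, O8-C9 rises to a double bond, and C9-O6 drops to a single bond. At the saddle point the reacting atoms form a ring of six atoms, running H3, O6, C9, O8, C7, C3 and back to H3. The formyloxy group lies outside that ring, and none of its own bonds is among those that change. The products are acetic acid `C[C:9](=[O:8])[OH:6]`, in which O6 now bears the former H3, and vinyl formate `[CH2:7]=[CH:3]OC=O`, in which C3 bears the formyloxy group and C7 is a methylene end.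

The geometries come from B3LYP-D3(BJ)/def2-SVP; the barriers, electronic energies in the gas phase, count from the reactant at its lowest located minimum.

The barrier of this step: 51.0 kcal/mol at B3LYP/def2-SVP; 51.6 kcal/mol at B3LYP-D3(BJ)/def2-SVP; the move, +0.6 kcal/mol.

Eight of ten of the 95 steps of its class computed alike show a move between -1.1 kcal/mol and +0.7 kcal/mol, with a median of -0.2 kcal/mol: this step lies inside that span.

A small median move, -0.2 kcal/mol: what counts on a next step of this class computed alike is the allowance, 0.9 kcal/mol around the barrier at B3LYP/def2-SVP with the median added: it held in eight of ten or more of these steps.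

On this step itself 51.0 kcal/mol with the median added gives 50.8 kcal/mol, 0.8 kcal/mol from the 51.6 kcal/mol at B3LYP-D3(BJ)/def2-SVP: within that allowance; taken as it is, the barrier at B3LYP/def2-SVP misses that at B3LYP-D3(BJ)/def2-SVP by 0.6 kcal/mol; this step is itself among the 95 steps counted.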